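A: Start with what the forecaster could see. It had the two drawn structures, the bonds that change, the method and the medium. It had no computed number at all.

B: Then give me the structures.

A: The reactant is `C/C=C(/O)N(C)[C-]=[NH2+]`, with labels `C/C=[C:1](/O)[N:2](C)[C-:7]=[NH2+]`. N2 carries a methyl group, the enol carbon C1 and the formally negative carbon C7. C7 is in turn joined to a formally positive nitrogen with two hydrogens. The product is `C/C=C(O)\C(N)=N\C`, drawn without formal charges.

B: Which bonds must change?

A: C7-C1 forms and C1-N2 breaks. C1 moves from N2 to the neighbouring C7, so C1, N2 and C7 make up a ring of three atoms at the saddle point.

B: How did the forecaster get from there to a barrier?

A: The forecaster reasoned that a three-membered bridge would cost energy through its tight angles at N2 and C7. It reasoned that the charge-separated reactant should already lie high in energy, and that a strongly downhill step should pull the barrier down. It also expected the lone pair on C7 to reach for the migrating carbon. The hydroxyl oxygen on C1 was thought to support partial positive character while C1 slides across.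

B: And the geometry?

A: The forecaster pictured C1-N2 as stretched beyond a normal single bond but not yet cleaved. It expected the new contact C7-C1 to be the longer of the two. The forecaster judged that both changes would be partly advanced with neither dominating, so it guessed a central transition state.

B: Now the optimised saddle point. How close has C1 come to C7?

A: The optimised structure has C7-C1 at 1.64 Å at the transition state. The forecast of 2.00 Å for C7-C1 came out 0.36 Å too long.

B: What does that bond become at the end?

A: The path finishes with C7-C1 at 1.49 Å at the product end of the path.

B: And the bond that C1 leaves?

A: It starts with C1-N2 at 1.41 Å at the reactant end of the path, and the saddle point shows C1-N2 at 1.67 Å at the transition state. On this second distance, the forecast of 1.85 Å for C1-N2 came out 0.18 Å too long.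

B: Lengths are one measure. What do the bond orders say?

A: A convention comes with them: the bond orders are of Wiberg's kind, in the IAO basis and the charges are IAO charges, at B3LYP-D3(BJ)/def2-SVP. The three-membered arrangement carries a bond order of 0.67 for C7-C1 at the transition state and a bond order of 0.59 for C1-N2. The side of the ring that stays, between the carbon and the nitrogen, has a bond order of 1.38 for C7-N2.

B: How far along is each of the two migrating bonds?

A: C7-C1 has covered 66% of the way to its product bond order, and C1-N2 has covered 43% of the way to its product bond order. On this measure the two changes are less evenly advanced than the forecaster guessed, with the forming bond ahead. In the calculation on average the two forming and breaking bonds stand at 55% of their change in bond order.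

B: So where on the path does the saddle point stand?

A: The blind forecast that the transition state would be central holds: this is a central transition state.

B: Does C7 keep its negative charge on the way?

A: The analysis assigns a charge of -0.14 e on C7 at the reactant end of the path and a charge of 0.06 e on C7 at the transition state.

B: Is there any intermediate stop?

A: The path has a single stage.

B: Then the energies. What is the convention?

A: For all of them, the level is ωB97M-V/def2-TZVP//B3LYP-D3(BJ)/def2-SVP in the gas phase and the energies are given in electronic energy, unless something else is named; a barrier is counted from the minimum at the reactant end of the path. Between its two ends the step has a reaction energy of -27.4 kcal/mol in electronic energy between the minima at the two ends of the path at ωB97M-V/def2-TZVP//B3LYP-D3(BJ)/def2-SVP in the gas phase.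

B: And how high is the climb over the three-membered ring?

A: The migration faces a barrier of 51.0 kcal/mol in electronic energy above the minimum at the reactant end of the path at ωB97M-V/def2-TZVP//B3LYP-D3(BJ)/def2-SVP in the gas phase. The blind forecast of 25.0 kcal/mol for the barrier in electronic energy above the minimum at the reactant end of the path at ωB97M-V/def2-TZVP//B3LYP-D3(BJ)/def2-SVP in the gas phase came out 26.0 kcal/mol too low.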